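`C/[CH:1]=[CH:7]/[CH:6]=[CH2:4].C/[CH:3]=[CH:5]/C=O>>C[C@@H:1]1[CH:7]=[CH:6][CH2:4][C@H:5](C=O)[C@H:3]1C`

`CO/[CH:1]=[CH:7]/[CH:6]=[CH2:4].C/[CH:3]=[CH:5]/C=O>>CO[C@H:1]1[CH:7]=[CH:6][CH2:4][C@@H:5](C=O)[C@@H:3]1C`

The pair shown is made of two reactions of a single class: from left to right as drawn, a Diels-Alder reaction each time.

Single change between the two: the group on C1 is a methyl group in the methyl member and a methoxy group, bound through its oxygen, in the methoxy member. Left-hand side, each time: two molecules. One is an open-chain diene, carbons in the order C1, C7, C6, C4, with double bonds C7-C1 and C4-C6, the varied group on C1 and a bare methylene end at C4. The other is the same aldehyde in both reactions, with a double bond C5-C3, the formyl group on C5 and a methyl group on C3. Right-hand side, each time: one molecule, a ring of six carbons in the order C1, C7, C6, C4, C5, C3. Two bonds form, C4-C5 and C1-C3, and they close that ring. C7-C1, C4-C6 and C5-C3 each drop to a single bond, so those three double bonds are gone. C6-C7 rises to a double bond. Where the changed group sits: directly on C1, an atom whose bonds change. On the left C1 is a diene end; on the right it is the ring carbon joined to C3 by a new bond.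

Reaction energies are ranked with their signs, the more negative being the lower, and not ranked at 1.0 kcal/mol or less apart; at neither level is a structure relaxed again: reactants and products stand as optimised at B3LYP-D3(BJ)/def2-SVP; only the level changes; the reaction energies stay electronic and in the gas phase; either member's reaction energy is a difference between the separate, relaxed molecules of the two sides: right-hand side less left-hand side.

For the reaction energy at M06-2X/def2-TZVP the calculation returns -37.4 kcal/mol for the methyl member and -35.6 kcal/mol for the methoxy member, so that the methyl member lies 1.8 kcal/mol lower.

At ωB97M-V/def2-TZVP the reaction energy of the methyl member is -39.5 kcal/mol and that of the methoxy member -38.5 kcal/mol; the two differ by 1.0 kcal/mol: too close to call.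

The difference, the methoxy member's reaction energy less the methyl member's, is what a formal exchange would cost or give: the methoxy member's reaction forwards together with the methyl member's backwards.

Between M06-2X/def2-TZVP and ωB97M-V/def2-TZVP the shifts in reaction energy are -2.1 kcal/mol for the methyl member, -2.9 kcal/mol for the methoxy member; the difference reads +1.8 kcal/mol at M06-2X/def2-TZVP and +1.0 kcal/mol at ωB97M-V/def2-TZVP and so changes by 0.8 kcal/mol.

For 3,579 pairs from 3,823 reactions of the class, the median sizes are 2.6 kcal/mol for the shift of a reaction energy and 0.2 kcal/mol for the change of a difference; in eight pairs out of ten the change stays at 0.4 kcal/mol or less; of 2,149 pairs with a lower member at M06-2X/def2-TZVP, that member is still the lower at ωB97M-V/def2-TZVP in 2,058, the other one in none, and the call is too close in 91; this pair is part of that count.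

For a pair of the class that was not counted, no correction is applied: the difference at M06-2X/def2-TZVP is taken over at ωB97M-V/def2-TZVP, and eight times out of ten that misses by 0.4 kcal/mol or less; the lower member stays the lower in 2,058 of 2,149 pairs that can be ranked; the 0.2 kcal/mol of a difference compares with 2.6 kcal/mol for a reaction energy on its own: at least double; the 0.4 kcal/mol reflects how the differences scatter, not how accurate either level is.

Held against that rule, this pair's difference changes by 0.8 kcal/mol, outside the rule's 0.4 kcal/mol; the methyl member lies lower at M06-2X/def2-TZVP, while at ωB97M-V/def2-TZVP no lower member can be named.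

How often such an estimate holds was counted on some computed cases of the class; for further cases it may hold less often.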